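I look at what is drawn: `CO[C:2]([CH:4]=[CH2:3])=[CH2:9].N#C[C:7]#[CH:1]>>CO[C:2]1=[CH:4][CH2:3][C:7](C#N)=[CH:1][CH2:9]1`. I start with the groups. The methoxy group sits on C2, and C2 stands next to the methylene end C9 and to C4. The other methylene end is C3, bonded to C4. The cyano group sits on C7. C1 carries only its hydrogen. I commit to the pairing as drawn: C3 meets C7, and C9 meets C1.

As drawn, from left to right, this step is a Diels-Alder reaction with an alkyne as the dienophile.

Two bonds must form, C3-C7 and C9-C1. C4-C2 rises to a double bond. C3-C4 drops to a single bond, and so does C2-C9. C7-C1 goes from triple to double. The product ring has six atoms, and it keeps the methoxy group and the cyano group.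

Now the forecaster's view from the structures. The forecaster reasoned that the methoxy group on C2 would raise the highest occupied orbital of the diene. It reasoned that the cyano group on C7 would lower the empty orbital of the alkyne. The forecaster judged this pairing to be an electronically favourable match. It thought the linear alkyne carbons would have to bend. The forecaster expected the match to pay back much of that cost. It reasoned that two pi bonds would be traded for two new sigma bonds. The forecaster thought an alkyne pi bond would be weaker than an alkene's, and that an alkyne partner should release somewhat more energy.

I need one convention before any number: energies are given in electronic energy at ωB97M-V/def2-TZVP//B3LYP-D3(BJ)/def2-SVP in the gas phase and a barrier is counted from the separated molecules, unless something else is named.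

I begin with the bare climb. The calculation gives a barrier of 21.0 kcal/mol above the separated molecules, in electronic energy at ωB97M-V/def2-TZVP//B3LYP-D3(BJ)/def2-SVP in the gas phase.

The blind forecast of 15.0 kcal/mol for the barrier in electronic energy above the separated molecules at ωB97M-V/def2-TZVP//B3LYP-D3(BJ)/def2-SVP in the gas phase came out 6.0 kcal/mol too low.

I move through the kinds of energy one at a time. Next comes a barrier of 21.9 kcal/mol above the separated molecules, in electronic energy with zero-point energy at ωB97M-V/def2-TZVP//B3LYP-D3(BJ)/def2-SVP in the gas phase. After that I write down a barrier of 21.3 kcal/mol above the separated molecules, in enthalpy at ωB97M-V/def2-TZVP//B3LYP-D3(BJ)/def2-SVP in the gas phase. The picture changes with the first free energy, at a barrier of 32.7 kcal/mol above the separated molecules, in free energy (harmonic, 1 atm) at ωB97M-V/def2-TZVP//B3LYP-D3(BJ)/def2-SVP in the gas phase. I check the same move on the geometry's own footing: at B3LYP-D3(BJ)/def2-SVP in the gas phase, free energy (harmonic, 1 atm) in place of electronic energy raises the barrier, counted from the separated molecules, by 11.7 kcal/mol. Then I turn to the low modes and note a barrier of 33.2 kcal/mol above the separated molecules, in free energy (low modes after Grimme, 1 atm) at ωB97M-V/def2-TZVP//B3LYP-D3(BJ)/def2-SVP in the gas phase.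

One term remains. The standard state is the reference concentration or pressure at which every species enters a free energy, and for dissolved species it is a unit molar concentration in place of a fixed gas pressure. With that change I get a barrier of 30.8 kcal/mol above the separated molecules, in free energy (harmonic, 1 M) at ωB97M-V/def2-TZVP//B3LYP-D3(BJ)/def2-SVP in the gas phase. The low-mode treatment then gives a barrier of 31.3 kcal/mol above the separated molecules, in free energy (low modes after Grimme, 1 M) at ωB97M-V/def2-TZVP//B3LYP-D3(BJ)/def2-SVP in the gas phase.

Now I keep the geometries and change the method. The barrier in electronic energy above the separated molecules in the gas phase, always with the saddle point and the minima on both sides as optimised at B3LYP-D3(BJ)/def2-SVP, comes to 13.4 kcal/mol at B3LYP-D3(BJ)/def2-SVP, 19.3 kcal/mol at M06-2X/6-311+G(d,p), 17.3 kcal/mol at M06-2X/6-31G(d), 20.1 kcal/mol at ωB97X-D/def2-TZVP and 21.0 kcal/mol at ωB97M-V/def2-TZVP. I set each against the geometry's own method. First, from B3LYP-D3(BJ)/def2-SVP to M06-2X/6-31G(d)//B3LYP-D3(BJ)/def2-SVP the barrier, counted from the separated molecules, rises by 3.9 kcal/mol; both barriers are in electronic energy in the gas phase. Second, from B3LYP-D3(BJ)/def2-SVP to M06-2X/6-311+G(d,p)//B3LYP-D3(BJ)/def2-SVP the barrier, counted from the separated molecules, rises by 5.9 kcal/mol; both barriers are in electronic energy in the gas phase. Third, from B3LYP-D3(BJ)/def2-SVP to ωB97X-D/def2-TZVP//B3LYP-D3(BJ)/def2-SVP the barrier, counted from the separated molecules, rises by 6.7 kcal/mol; both barriers are in electronic energy in the gas phase.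

Last, I ask where the step leads. The path ends at a reaction energy of -63.7 kcal/mol between the minima at the two ends of the path, in electronic energy at ωB97M-V/def2-TZVP//B3LYP-D3(BJ)/def2-SVP in the gas phase. The geometry's own method gives a reaction energy of -63.0 kcal/mol between the minima at the two ends of the path, in electronic energy at B3LYP-D3(BJ)/def2-SVP in the gas phase. The relaxed partners give a reaction energy of -68.7 kcal/mol between the separate, relaxed molecules of the two sides, in electronic energy at ωB97M-V/def2-TZVP//B3LYP-D3(BJ)/def2-SVP in the gas phase.

The blind forecast of -52.0 kcal/mol for the reaction energy in electronic energy between the separate, relaxed molecules of the two sides at ωB97M-V/def2-TZVP//B3LYP-D3(BJ)/def2-SVP in the gas phase came out 16.7 kcal/mol too high.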